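Two bonds have to be made and two broken in `C[S:8]C.C1CCC([C:1](=[O:2])[O:6][OH:9])C1>>C[S:8](C)=[O:9].C1CCC([C:1]([OH:2])=[O:6])C1`: S8-O9 and H9-O2 form, while O9-H9 and O9-O6 break. The step drawn here, read from left to right, is an oxidation of a sulfide or thiophene at sulfur by a peracid.

The molecule to be oxidised, `C[S:8]C`, is dimethyl sulfide. S8 stands between two methyl groups and has no bond to oxygen. The oxidant, `[O:2]=[C:1]([O:6][OH:9])C1CCCC1`, is a peracid built on a cyclopentane ring. All five atoms of that ring are carbon, and one of them bears C1, the carbon of the peracid group. C1 holds O2 by a double bond and O6 by a single bond. From O6 a single bond runs on to O9, and O9 carries H9. O9-O6 is thus the peroxide link of the molecule, and O9 is the oxygen of that link that bears the hydrogen. Neither reactant carries a formal charge.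

O9 is the atom that changes its partners: it gives up O6 and H9 and takes on S8. H9 stays within the peracid's own atoms and ends on O2, the carbonyl oxygen. O6-C1 rises to a double bond and C1-O2 drops to a single bond. No bond of the cyclopentane ring and no bond to a methyl group is among those that change.

The products are `C[S:8](C)=[O:9]`, dimethyl sulfoxide, in which S8 bears O9 as drawn by a double bond, and `[O:6]=[C:1]([OH:2])C1CCCC1`, cyclopentanecarboxylic acid, in which C1 bears O6 as its carbonyl oxygen and O2 as its hydroxyl oxygen.

Both barriers are electronic energies in the gas phase, counted from the separated molecules, on geometries from B3LYP-D3(BJ)/def2-SVP. This step's barrier reads 4.7 kcal/mol at B3LYP-D3(BJ)/def2-SVP and 15.1 kcal/mol at ωB97M-V/def2-TZVP, a move by +10.4 kcal/mol. For that change the class's median is +10.6 kcal/mol over 68 steps computed alike; eight of ten lie between +9.8 kcal/mol and +12.3 kcal/mol; this step lies inside that span. Add the class's median to a barrier at B3LYP-D3(BJ)/def2-SVP: in eight of ten or more of these steps the sum lay within 1.7 kcal/mol of the barrier at ωB97M-V/def2-TZVP; on a next step of the class allow for as much. For this step too the sum came within the allowance: 15.3 kcal/mol, 0.2 kcal/mol from its barrier at ωB97M-V/def2-TZVP; taken as it is, the barrier at B3LYP-D3(BJ)/def2-SVP misses that at ωB97M-V/def2-TZVP by 10.4 kcal/mol; this step is itself among the 68 steps counted.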